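Only the drawn structures, the bonds that change, the level, the medium and the questions lay before the forecaster; no number of the calculation was in view. The step as drawn is `[BH3-:1][NH3+:7].C[C@@H](C(F)(F)F)[CH:3]=[O:6]>>[BH2:1][NH2:7].C[C@@H](C(F)(F)F)[CH2:3][OH:6]`.

The step drawn here, read from left to right, is a transfer of two hydrogens from an amine borane to a carbonyl group.

Partner A is `[BH3-:1][NH3+:7]`, which bears B1, H1, N7 and H7, and partner B is `C[C@H]([CH:3]=[O:6])C(F)(F)F`, which bears C3 and O6.

What do the structures themselves show? In partner A, B1 and N7 are joined and carry formal charges, minus on boron and plus on nitrogen. Each of these two atoms bears three hydrogens, and among them are H1 on B1 and H7 on N7. In partner B, C3 is double-bonded to O6, and the neighbouring carbon bears a methyl group and a trifluoromethyl group. On the right of the arrow, the former H1 sits on C3 and the former H7 sits on O6. So H1-C3 and H7-O6 form, H7-N7 and B1-H1 break, and C3-O6 drops to a single bond.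

How high a barrier, and what kind of transition state, would somebody expect from this alone? The forecaster reasoned that the trifluoromethyl group would pull on the sigma framework and make C3 more electrophilic. It expected this to trim the barrier that an unactivated carbonyl would have. The forecaster thought that the two hydrogen transfers would be coupled but different in character. It reasoned that the move of H1 to C3 would carry the main electronic reorganization. It expected the shift of H7 to O6 to be the easier one, and it expected H7-O6 to be the more advanced of the two forming bonds. The forecaster expected H1-C3 to remain stretched at the transition state, and it expected H7-O6 to be the shorter of the two there. The forecaster concluded that the transition state would be central.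

How high is the climb from the complex? What follows is electronic energy at ωB97M-V/def2-TZVP on geometries from B3LYP-D3(BJ)/def2-SVP in the gas phase wherever nothing else is named, with each barrier counted from the complex of the two partners. With the saddle point and the minima on both sides kept as optimised at B3LYP-D3(BJ)/def2-SVP, the barrier in electronic energy above the complex of the two partners in the gas phase comes to 8.2 kcal/mol at B3LYP-D3(BJ)/def2-SVP, 10.2 kcal/mol at B3LYP-D3(BJ)/6-31G(d), 10.2 kcal/mol at ωB97X-D/6-311+G(d,p), 9.7 kcal/mol at ωB97X-D/def2-SVP and 11.8 kcal/mol at ωB97M-V/def2-TZVP. The blind forecast of 17.0 kcal/mol for the barrier in electronic energy above the complex of the two partners at ωB97M-V/def2-TZVP//B3LYP-D3(BJ)/def2-SVP in the gas phase lies 5.2 kcal/mol over the calculated value.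

Where does the step end in energy? The calculation arrives at a -20.4 kcal/mol reaction energy in electronic energy between the minima at the two ends of the path at ωB97M-V/def2-TZVP//B3LYP-D3(BJ)/def2-SVP in the gas phase.

Which pair of frontier orbitals lies closer? Partner A has the HOMO of partner A at -7.4 eV at B3LYP-D3(BJ)/def2-SVP and the LUMO of partner A at 0.1 eV at B3LYP-D3(BJ)/def2-SVP. Partner B has the HOMO of partner B at -7.6 eV at B3LYP-D3(BJ)/def2-SVP and the LUMO of partner B at -1.4 eV at B3LYP-D3(BJ)/def2-SVP. The gap from the HOMO of partner B to the LUMO of partner A at B3LYP-D3(BJ)/def2-SVP, 7.8 eV, is larger than the gap from the HOMO of partner A to the LUMO of partner B at B3LYP-D3(BJ)/def2-SVP, 6.0 eV.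

What does the geometry of the transition state look like? The new bond to C3 comes out with an H1-C3 distance of 1.43 Å at the transition state. The forecast of 1.48 Å for H1-C3 is 0.05 Å longer than the calculated value and counts as a hit. On the oxygen side, the optimised structure has an H7-O6 distance of 1.40 Å. The forecast of 1.22 Å for H7-O6 is 0.18 Å shorter than the calculated value. The path ends with an H1-C3 distance of 1.11 Å at the product end of the path and an H7-O6 distance of 0.97 Å. The two bonds that break start from an H7-N7 distance of 1.03 Å at the reactant end of the path and a B1-H1 distance of 1.23 Å. The optimised structure then has an H7-N7 distance of 1.13 Å at the transition state and a B1-H1 distance of 1.35 Å.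

How much charge has moved between the two molecules? The charges are IAO charges and the bond orders are of Wiberg's kind, in the IAO basis, at B3LYP-D3(BJ)/def2-SVP. Partner A has given up 0.26 e of charge at the transition state, and partner B has taken up 0.26 e of charge at the transition state. Within partner B, the calculation has O6 with a charge of -0.38 e at the reactant end of the path, and then O6 with a charge of -0.54 e at the transition state. The carbon of the same group appears as C3 with a charge of 0.28 e at the reactant end of the path, and then as C3 with a charge of 0.19 e at the transition state. Within partner A, the boron atom appears as B1 with a charge of -0.35 e at the reactant end of the path, and then as B1 with a charge of -0.17 e at the transition state.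

How far has each bond come on the way across? For the two bonds that form, the bond order of H1-C3 at the transition state, 0.39, is larger than that of H7-O6, 0.26. For the two that break, the bond order of H7-N7 at the transition state, 0.63, is larger than that of B1-H1, 0.55. The carbon-oxygen bond of partner B shows a C3-O6 bond order of 1.41 at the transition state, and the boron-nitrogen bond of partner A shows a B1-N7 bond order of 0.90. H1-C3 stands at 42% of its change in bond order, and B1-H1 stands at 44% of its change in bond order. H7-O6 stands at 26% of its change in bond order, and H7-N7 stands at 26% of its change in bond order. The blind forecast that H7-O6 would be the more advanced of the two forming bonds does not hold: by bond order, H1-C3 is ahead. Along the path the bonds change in one stage, and along the path H7-O6 and H7-N7 change together. On average the four forming and breaking bonds stand at 34% of their change in bond order at the transition state. The blind forecast that the transition state would be central does not hold: this is an early transition state.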